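The forecaster thought first of the six-membered ring in the starting structure. The step as drawn is `COc1ccc([C:9]2=[CH:3][CH2:7][O:5][C:8](=O)[C@@H:6]2C)cc1>>COc1ccc(/[C:9]([CH:3]=[CH2:7])=[CH:6]/C)cc1.O=[C:8]=[O:5]`. The step drawn here, read from left to right, is a retro-hetero-Diels-Alder loss of carbon dioxide from a 3,6-dihydro-2-pyranone to a diene. The ring runs C9, C3, C7, O5, C8, C6 and back to C9, with a double bond between C9 and C3. C9 carries the para-methoxyphenyl group, C6 carries a methyl group, and C8 is the carbonyl carbon. On the right stand a diene and carbon dioxide, so C6-C8 and C7-O5 must break.

Which of the two bonds would stretch further? The forecaster reasoned that a stretching C7-O5 would put positive character on C7. It argued that this character should spread through C3 onto C9 and reach the para-methoxyphenyl group. The forecaster judged that C6-C8 had no comparable push, so it should stay the shorter of the two at the transition state.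

How hard would the whole event be? The forecaster thought a strong carbon-oxygen bond and a carbon-carbon bond would both have to be largely broken before any gain from carbon dioxide and the diene. It reasoned that the two ring substituents would ease the climb somewhat. The forecaster pictured both bonds stretched beyond bonding with the product geometries still unformed, and it concluded that the transition state would be central.

What do the two breaking bonds do on the way to the saddle point? In the calculation the carbon-carbon bond shows a C6-C8 distance of 1.52 Å at the reactant end of the path and then a C6-C8 distance of 1.70 Å at the transition state. The forecast of 2.10 Å for C6-C8 came out 0.40 Å too long.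

Next is the carbon-oxygen bond, with a C7-O5 distance of 1.43 Å at the reactant end of the path and then a C7-O5 distance of 2.24 Å at the transition state. The forecast of 2.20 Å for C7-O5 came out 0.04 Å too short, which counts as a hit.

By bond order is meant the Wiberg bond order in the IAO basis, by charge the IAO charge, at B3LYP-D3(BJ)/def2-SVP. How far has each bond come at the saddle point? The computed structure has C6-C8 with a bond order of 0.69 at the transition state and C7-O5 with a bond order of 0.27. Three further ring bonds stand as C6-C9 with a bond order of 1.16, C3-C7 with a bond order of 1.53 and O5-C8 with a bond order of 1.48. C6-C8 has made 27% of its change in bond order, and C7-O5 has made 71% of its change in bond order. On average the two breaking bonds stand at 49% of their change in bond order. The path has a single stage. The blind forecast that the transition state would be central holds: this is a central transition state.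

How high does the path climb? Barriers are counted from the reactant at its lowest located minimum; unless something else is named they are given in electronic energy, in the gas phase, at PBE0-D3(BJ)/def2-TZVP//B3LYP-D3(BJ)/def2-SVP. Between the two sides the calculation has a 5.2 kcal/mol reaction energy in electronic energy between the separate, relaxed molecules of the two sides at PBE0-D3(BJ)/def2-TZVP//B3LYP-D3(BJ)/def2-SVP in the gas phase. Continuum media enter next. Going from the gas phase to a conductor-like polarizable continuum model of acetonitrile at B3LYP-D3(BJ)/def2-SVP, in electronic energy, lowers the barrier, counted from the reactant at its lowest located minimum, by 3.3 kcal/mol. Going from the gas phase to a conductor-like polarizable continuum model of toluene at B3LYP-D3(BJ)/def2-SVP, in electronic energy, lowers the barrier, counted from the reactant at its lowest located minimum, by 1.6 kcal/mol. Across methods, keeping the structures of the saddle point and of the minima on both sides as B3LYP-D3(BJ)/def2-SVP gave them, the barrier in electronic energy above the reactant at its lowest located minimum in the gas phase is 41.0 kcal/mol at B3LYP-D3(BJ)/def2-SVP, 49.7 kcal/mol at M06-2X/6-31G(d), 46.3 kcal/mol at PBE0-D3(BJ)/def2-SVP, 49.1 kcal/mol at ωB97X-D/def2-SVP and 43.5 kcal/mol at PBE0-D3(BJ)/def2-TZVP. The blind forecast of 40.0 kcal/mol for the barrier in electronic energy above the reactant at its lowest located minimum at PBE0-D3(BJ)/def2-TZVP//B3LYP-D3(BJ)/def2-SVP in the gas phase came out 3.5 kcal/mol too low.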